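`CO[C:11]1=[C:6](C)[C@@:5]2(F)[C:7](=O)[O:9][C@@H:2]1[CH:8]=[CH:4]2>>O=[C:7]=[O:9].CO[c:11]1[cH:2][cH:8][cH:4][c:5](F)[c:6]1C`

`C[C:6]1=[C:11](c2ccccc2)[C@@H:2]2[O:9][C:7](=O)[C@@:5]1(F)[CH:4]=[CH:8]2>>O=[C:7]=[O:9].C[c:6]1[c:5](F)[cH:4][cH:8][cH:2][c:11]1-c1ccccc1`

The two reactions drawn here belong to one class: read from left to right, each is a retro-Diels-Alder loss of carbon dioxide from the bicyclic adduct of a 2-pyrone and an alkyne.

The single change between the two structures is the group on C11: the methoxy member carries a methoxy group there, bonded through its oxygen, and the phenyl member carries a phenyl ring, bonded through one of its carbons. Every other atom keeps its group and its label from one drawing to the other. Each reactant is a bicyclic lactone. Two bridgehead carbons, C2 and C5, are joined by three bridges of two atoms each: C6-C11, drawn as a double bond; C4-C8, also drawn as a double bond; and the ester bridge of C7 and O9, where C7 holds the carbonyl oxygen. C5 bears fluorine, C2 bears hydrogen and C6 bears a methyl group.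

In both reactions two bonds break, C5-C7 and C2-O9, and no bond forms between atoms that were unconnected. O9-C7 rises to a double bond, and the ester bridge comes off as carbon dioxide. The six carbons that remain, C2, C11, C6, C5, C4 and C8, make up a benzene ring. C11 is an end of neither breaking bond; it is bonded directly to C2, so the changed group stands on an atom next to a reacting atom. Each member gives carbon dioxide and a benzene carrying fluorine on C5, methyl on C6 and, on C11, its own methoxy or phenyl group.

Which barrier is the lower is said only for gaps over 1.0 kcal/mol; electronic energy and the gas phase apply to every barrier here; each structure is the one optimised at B3LYP-D3(BJ)/def2-SVP, whatever the level of its energy; a barrier means, for both members, the height above the reactant at its lowest located minimum. For the methoxy member the barrier at B3LYP/def2-SVP is 13.9 kcal/mol, for the phenyl member it is 15.1 kcal/mol; between the two lies a gap of 1.2 kcal/mol, the methoxy member being the lower. At B3LYP-D3(BJ)/def2-SVP the calculation gives 13.7 kcal/mol for the methoxy member and 14.6 kcal/mol for the phenyl member: the two lie 0.9 kcal/mol apart, too close to call. The barriers move by -0.2 kcal/mol for the methoxy member and by -0.5 kcal/mol for the phenyl member between B3LYP/def2-SVP and B3LYP-D3(BJ)/def2-SVP; the gap, the phenyl member's barrier less the methoxy member's, goes from +1.2 kcal/mol to +0.9 kcal/mol: a move of 0.3 kcal/mol. For the 329 pairs counted in this class, which 247 reactions make up, a barrier's move has a median size of 0.3 kcal/mol, a gap's move one of 0.1 kcal/mol, and eight of ten gaps move by no more than 0.3 kcal/mol; of the 126 pairs with a called gap at B3LYP/def2-SVP the order is the same at B3LYP-D3(BJ)/def2-SVP for 116, the other way round for none and too close to call for 10; this pair is one of those counted. As for a further pair of this class, take the gap at B3LYP/def2-SVP as the estimate of the gap at B3LYP-D3(BJ)/def2-SVP, usually to within 0.3 kcal/mol; the barriers themselves move at least twice as far: 0.3 kcal/mol in the median against 0.1 kcal/mol; what is counted is what the change of level does to a pair's gap, not the error of either level. With 0.3 kcal/mol, the move of this pair's gap lies within the allowance of 0.3 kcal/mol; the order of the two is called at B3LYP/def2-SVP and too close to call at B3LYP-D3(BJ)/def2-SVP.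

How often such an estimate holds was counted on some computed cases of the class; for further cases it may hold less often.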